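`CO[C:7]1=[CH:6][C:8](=O)[C@@H:1]1C[Si](C)(C)C`

Take the ring as it is drawn and read off what sits on it. C7 carries a methoxy group and is joined by a double bond to C6, which bears one hydrogen. C8 is the carbonyl carbon of the ring, with single bonds to C6 and C1. C1 bears one hydrogen and a trimethylsilylmethyl group, and it is bonded to both C7 and C8. So you have a ring of four carbons, with the methoxy group and the trimethylsilylmethyl group on neighbouring atoms. Here is the step as drawn: `CO[C:7]1=[CH:6][C:8](=O)[C@@H:1]1C[Si](C)(C)C>>CO/[C:7]([CH:6]=[C:8]=O)=[CH:1]/C[Si](C)(C)C`.

What has changed on the right-hand side? The ring is gone, the chain now carries a ketene unit at C8, and the methoxy group still sits on C7. Before any number, try it yourself: which single bond has to go, and what has to happen to the other three? C8-C1 breaks, C7-C1 rises to a double bond, C6-C7 drops to a single bond, and C8-C6 rises to a double bond. The step drawn here, read from left to right, is an electrocyclic ring opening of a cyclobutenone to a vinylketene.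

What could you say from these structures alone? A forecaster saw them with no numbers from the calculation. The forecaster expected one concerted motion through a single saddle point, with no intermediate along the way. The forecaster argued that opening the four-membered ring would release energy, and it reasoned that turning a ketone into a ketene would cost that gain back. It concluded that the transition state should sit near the midpoint of the path. The forecaster thought that the methoxy group on C7 would feed electron density into the emerging conjugated system, and it expected the trimethylsilylmethyl group on C1 to act as a donor too. With two donors helping, the barrier should lie a little below that of the bare system.

You now have three things to test: how high the barrier is, where the transition state sits, and whether the path has one stage. Now to the calculation. By bond order is meant the Wiberg bond order in the IAO basis. Barriers are counted from the minimum at the reactant end of the path; unless something else is named they are given in electronic energy, in the gas phase, at B3LYP-D3(BJ)/def2-SVP.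

Keep your eye on one bond as you walk along the path: the one joining C8 to C1. What does it look like low on the climb? At 5% of the stretch of the path in which the bonds change the electronic energy at B3LYP-D3(BJ)/def2-SVP in the gas phase is 12.0 kcal/mol above the minimum at the reactant end of the path, with C8-C1 at 1.69 Å (bond order 0.82).

Where does the transition state lie? The transition state comes at 56% of the stretch of the path in which the bonds change.

Next you want the top of the profile. How high is it? The saddle point carries a barrier in electronic energy above the minimum at the reactant end of the path at B3LYP-D3(BJ)/def2-SVP in the gas phase that comes to 27.5 kcal/mol. Beside it stands a barrier in electronic energy above the minimum at the reactant end of the path at ωB97M-V/def2-TZVP//B3LYP-D3(BJ)/def2-SVP in the gas phase that comes to 30.5 kcal/mol.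

Now you can settle your three questions. On the height, the blind forecast of 27.0 kcal/mol for the barrier in electronic energy above the minimum at the reactant end of the path at B3LYP-D3(BJ)/def2-SVP in the gas phase came out 0.5 kcal/mol too low, which counts as a hit. For the position of the saddle point, the blind forecast that the transition state would be central does not hold: judged by how far the bond changes have come, the transition state is late. The forecast that the path would run in one stage holds: the path has a single stage.

And what remains of the breaking bond on the far side of the saddle point? Look at the other edge of the stretch. At 100% of the stretch of the path in which the bonds change the electronic energy at B3LYP-D3(BJ)/def2-SVP in the gas phase is 19.5 kcal/mol above the minimum at the reactant end of the path, with C8-C1 at 2.59 Å (bond order 0.10). At 100% of that stretch the path is not yet at its end: the energy there lies 14.6 kcal/mol above the minimum at the product end of the path. The calculation gives a 4.9 kcal/mol reaction energy in electronic energy between the minima at the two ends of the path at B3LYP-D3(BJ)/def2-SVP in the gas phase. At this level the step lies uphill of the balance that the forecaster expected between opening the ring and forming the ketene.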